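Start from the drawing: `C[C:9](=[S:4])[O:5][c:8]1ccc(-c2cc(F)cc(F)c2)cc1>>C[C:9]([S:4][c:8]1ccc(-c2cc(F)cc(F)c2)cc1)=[O:5]`. On the left, C9 bears a methyl group, a double bond to S4 and a single bond to O5. O5 joins C9 to C8, a carbon of a benzene ring, and the ring position para to C8 carries a phenyl ring with two fluorine atoms. On the right, S4 is bonded to C8, and O5 is the doubly bonded atom on C9.

As drawn, from left to right, this step is a 1,3 shift of an aryl group from oxygen to sulfur in O-aryl thiono compounds.

Read off the two sides, C8-S4 forms and C8-O5 breaks. O5-C9 rises to a double bond and C9-S4 drops to a single bond. That much needs no calculation. What does need one? How high is the saddle point between the two sides, what happens to that height when the kind of energy changes, from which point is it counted, and where does the step end?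

A height needs its terms stated: unless something else is named, barriers are counted from the reactant at its lowest located minimum and given in electronic energy, in the gas phase, at ωB97M-V/def2-TZVP//B3LYP-D3(BJ)/def2-SVP. For this saddle point the calculation finds a 43.3 kcal/mol barrier in electronic energy above the reactant at its lowest located minimum at ωB97M-V/def2-TZVP//B3LYP-D3(BJ)/def2-SVP in the gas phase.

Is that the whole answer, or only one kind of energy? Zero-point energy is the vibrational energy that a molecule retains even in its lowest vibrational state. Including it brings a 41.6 kcal/mol barrier in electronic energy with zero-point energy above the reactant at its lowest located minimum at ωB97M-V/def2-TZVP//B3LYP-D3(BJ)/def2-SVP in the gas phase. As for the shift itself, at B3LYP-D3(BJ)/def2-SVP in the gas phase, electronic energy with zero-point energy in place of electronic energy lowers the barrier, counted from the reactant at its lowest located minimum, by 1.7 kcal/mol.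

What does a sceptic ask next? Enthalpy is the following kind, and the step has a 41.5 kcal/mol barrier in enthalpy above the reactant at its lowest located minimum at ωB97M-V/def2-TZVP//B3LYP-D3(BJ)/def2-SVP in the gas phase. Free energy comes after it, with a 41.9 kcal/mol barrier in free energy (harmonic, 1 atm) above the reactant at its lowest located minimum at ωB97M-V/def2-TZVP//B3LYP-D3(BJ)/def2-SVP in the gas phase.

How are the low modes handled? Their treatment after Grimme gives a 41.7 kcal/mol barrier in free energy (low modes after Grimme, 1 atm) above the reactant at its lowest located minimum at ωB97M-V/def2-TZVP//B3LYP-D3(BJ)/def2-SVP in the gas phase. The shift behind that figure can be stated as well: at B3LYP-D3(BJ)/def2-SVP in the gas phase, free energy (low modes after Grimme, 1 atm) in place of electronic energy lowers the barrier, counted from the reactant at its lowest located minimum, by 1.6 kcal/mol.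

Does the standard state change the figure? The harmonic treatment then gives a 41.9 kcal/mol barrier in free energy (harmonic, 1 M) above the reactant at its lowest located minimum at ωB97M-V/def2-TZVP//B3LYP-D3(BJ)/def2-SVP in the gas phase. The treatment after Grimme gives a 41.7 kcal/mol barrier in free energy (low modes after Grimme, 1 M) above the reactant at its lowest located minimum at ωB97M-V/def2-TZVP//B3LYP-D3(BJ)/def2-SVP in the gas phase.

From where is the climb counted? One molecule goes in and one comes out, so the drawing holds no pair of partners to separate. The minimum at the reactant end of the path is a starting point of its own, and from it the calculation has a 43.3 kcal/mol barrier in electronic energy above the minimum at the reactant end of the path at ωB97M-V/def2-TZVP//B3LYP-D3(BJ)/def2-SVP in the gas phase.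

Where does the step lead? The path has a -11.1 kcal/mol reaction energy in electronic energy between the minima at the two ends of the path at B3LYP-D3(BJ)/def2-SVP in the gas phase. The step has a -12.0 kcal/mol reaction energy in electronic energy between the minima at the two ends of the path at ωB97M-V/def2-TZVP//B3LYP-D3(BJ)/def2-SVP in the gas phase.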